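What sits on and next to the reacting atoms in `CC(=O)[CH:7]=[N+:4]=[N-:9].C1COC([C:6]#[N:8])O1>>CC(=O)[C@H:7]1[N:4]=[N:9][N:8]=[C:6]1C1OCCO1`?

In `CC(=O)[CH:7]=[N+:4]=[N-:9]` the carbon end of the diazo group, C7, carries one hydrogen and an acetyl group, whose carbonyl carbon is bonded directly to C7. N4, in the middle of the diazo unit, bears the formal positive charge and the terminal N9 the formal negative charge. In `C1COC([C:6]#[N:8])O1` the cyano carbon C6 is bonded to a carbon of a dioxolane ring, the one that stands between the two ring oxygens and carries one hydrogen. N8 is the cyano nitrogen.

What kind of step joins these two molecules?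

As drawn, from left to right, this step is a 1,3-dipolar cycloaddition of a diazo compound to a cyano group.

Which bonds change between the labelled atoms?

C7-C6 forms between the diazo carbon and the cyano carbon, and N9-N8 forms between the two terminal nitrogens. C7-N4 drops to a single bond. C6-N8, drawn triple in the cyano group, is drawn double in the product.

What is new in the product?

`CC(=O)[C@H:7]1[N:4]=[N:9][N:8]=[C:6]1C1OCCO1` has a new ring of five atoms, made up of C7, N4, N9, N8 and C6, and the formal charges are gone. C7 now bears hydrogen, the acetyl group, N4 and C6, and is a stereocentre. C6 bears N8, C7 and the dioxolane ring.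

On geometries from B3LYP-D3(BJ)/def2-SVP throughout: electronic energies in the gas phase, with barriers from the separated molecules.

This step's barrier reads 16.5 kcal/mol at B3LYP-D3(BJ)/def2-SVP and 20.8 kcal/mol at ωB97M-V/def2-TZVP, a move by +4.3 kcal/mol. Computed alike, 57 steps of its class show a median move of +3.6 kcal/mol; the middle eight tenths reach from +2.9 kcal/mol to +7.8 kcal/mol: this step lies inside that span. Here the allowance outweighs the class's median move, +3.6 kcal/mol; take what B3LYP-D3(BJ)/def2-SVP gives for the barrier of a next step computed alike, add the class's median, and the result estimates the ωB97M-V/def2-TZVP barrier within an allowance of 4.2 kcal/mol: of the steps counted, eight of ten or more bear that out. Taken as it is, this step's barrier at B3LYP-D3(BJ)/def2-SVP misses the one at ωB97M-V/def2-TZVP by 4.3 kcal/mol; the class's median added gives a sum of 20.1 kcal/mol, 0.7 kcal/mol away: within the allowance. This step belongs to the 57 steps counted.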